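Which bonds have to be made and broken in this step, `c1ccc(O[C:2]2=[CH:1][CH2:3]O[CH2:4]2)cc1>>c1ccc(O[c:2]2[cH:1][cH:3]o[cH:4]2)cc1.[H][H]`? The step drawn here, read from left to right, is a loss of dihydrogen from a five-membered ring (a 1,4-elimination across the ring).

Two bonds break, H4-C4 and C3-H3. One new bond forms, H4-H3, and it joins the two hydrogens into a molecule of their own. Each of the two carbons involved gives up one hydrogen, and no carbon takes up a new atom.

Where do these two hydrogens stand in the reactant? The reactant is a five-membered ring of four carbons and one oxygen. Going round it, C2 is bonded to C1, C1 to C3, C3 to the ring oxygen, that oxygen to C4, and C4 back to C2. C3 and C4 are the two methylene carbons, and both are bonded to the ring oxygen. H3 is one of the two hydrogens on C3, and H4 is one of the two on C4.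

What sits at the other two ring carbons? C2 and C1 are the two ends of the one double bond in the ring. C2 bears a phenoxy group, joined through the oxygen of that group, and C1 bears one hydrogen. The phenyl ring and its linking oxygen take part in none of the changes.

What becomes of the bonds of the ring? Three carbon-carbon bonds change their order as drawn. C2-C1 drops to a single bond. C4-C2 rises to a double bond. C1-C3 rises to a double bond.

What is new in the product? The ring is now a furan with its five atoms unchanged, C3 and C4 bear one hydrogen each, and the phenoxy group stands on C2 of this furan, next to a molecule of dihydrogen.

In this class one molecule passes through the saddle point; level, geometries and harmonic frequencies: B3LYP-D3(BJ)/def2-SVP, gas phase; both barriers count from the reactant at its lowest located minimum. Added here is the change in zero-point energy, the energy that a molecule's vibrations keep even at absolute zero. This reaction's barrier: 52.5 kcal/mol in electronic energy, 47.9 kcal/mol with zero-point energy; the correction is -4.6 kcal/mol. In the 159 reactions counted for this class the median correction is -4.6 kcal/mol, four in five from -5.1 kcal/mol to -4.5 kcal/mol. Taking 4.6 kcal/mol off the electronic barrier of each of these reactions gave the one with zero-point energy to within 0.5 kcal/mol in at least four cases in five: the margin to keep. For this reaction the median correction gives 47.9 kcal/mol, the computed barrier 47.9 kcal/mol: a gap of 0.0 kcal/mol, inside the margin.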